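The question is which bonds are made and broken in `COC(=O)[c:2]1[cH:7][cH:8]o[cH:1]1.C[N:5]=[O:6]>>COC(=O)[C:2]1=[CH:7][C@@H:8]2O[C@H:1]1[O:6][N:5]2C`, and what stands at the reacting atoms.

As drawn, from left to right, this step is a hetero-Diels-Alder reaction of a diene with a heterodienophile.

The bonds to be made are C8-N5 and C1-O6, each joining the two molecules; no atom pair loses its bond outright. On the left stands a furan ring with a methyl ester group on C2, and its diene runs C1, C2, C7, C8, with C2-C1 and C8-C7 drawn as double bonds and C7-C2 as a single bond between them. Beside it stands nitrosomethane, whose N5-O6 is drawn as a double bond and whose N5 carries the methyl group. On the right stands one molecule. C2-C1, C8-C7 and N5-O6 each drop to a single bond, and C7-C2 rises to a double bond. A six-membered ring closes through C1, C2, C7, C8, N5 and O6, and the furan oxygen bridges C1 and C8 within the bicyclic product. The oxygen O6 is bonded to C1, the diene end attached to the ester-bearing C2, and the nitrogen N5 is bonded to C8, the diene end that C7 separates from C2. C1 and C8 are stereocentres in the product, drawn with a defined configuration.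

Throughout this class two molecules become one; a single level serves throughout, B3LYP-D3(BJ)/def2-SVP in the gas phase, for geometries and harmonic frequencies too; both reaction energies are differences between the separate, relaxed molecules of the two sides, product side less reactant side. The correction of this step is +4.1 kcal/mol: its reaction energy is -2.8 kcal/mol in electronic energy and 1.3 kcal/mol with zero-point energy. The correction is a change in zero-point energy, the energy that every vibration keeps even at absolute zero: where two molecules join, part of their translation and rotation turns into new vibrations, which add to the product side's zero-point energy. Leaving the class aside and counting all 22,029 computed steps in which two molecules become one, none larger than 28 non-hydrogen atoms, the corrections centre on a median of +4.5 kcal/mol, with four in five between +3.4 kcal/mol and +5.6 kcal/mol; without a class to go by, the estimate is the electronic reaction energy plus 4.5 kcal/mol, give or take 1.1 kcal/mol. That count is mostly of cycloadditions, though, and a whole class of any kind can lie outside its margin. In this class by itself 648 steps are counted: a median correction of +5.0 kcal/mol, with four in five from +3.4 kcal/mol to +5.7 kcal/mol; this step lies inside that range. The class's rule gives a further step's reaction energy with zero-point energy as its electronic reaction energy plus 5.0 kcal/mol, give or take 1.6 kcal/mol, as far as that range reaches from the median; what the margin covers is the correction's spread, not the error of a reaction energy. Worked on this step, the rule by the count of molecules gives 1.7 kcal/mol; computed: 1.3 kcal/mol; 0.4 kcal/mol apart, inside the count's margin of 1.1 kcal/mol. With the class known, -2.8 kcal/mol plus 5.0 kcal/mol comes to 2.2 kcal/mol, which leaves 0.9 kcal/mol to the computed 1.3 kcal/mol, inside the class's margin of 1.6 kcal/mol; of the two the rule by the count of molecules lands nearer.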